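In `COC(=O)[C:6]1=[C:5](c2ccncc2)[C@@H:9]2O[C@H:3]1[CH:4]=[CH:7]2>>COC(=O)[c:6]1[c:5](-c2ccncc2)[cH:9]o[cH:3]1.[CH:7]#[CH:4]` the bonds to be broken are C9-C7 and C3-C4, and the bonds to be made are new pi bonds along C9-C5, C6-C3 and C4-C7. The step drawn here, read from left to right, is a retro-Diels-Alder loss of an alkyne from a 7-oxanorbornadiene to a furan. The reactant `COC(=O)[C:6]1=[C:5](c2ccncc2)[C@H:9]2[CH:7]=[CH:4][C@@H:3]1O2` is a bicycle of seven ring atoms, with two bridgehead carbons, C3 and C9, each bearing one hydrogen. Three bridges join these two carbons. One bridge is the ring oxygen, bonded to both C3 and C9. A second bridge is the unit of C4 and C7, joined by a double bond, with C4 bonded to C3 and C7 bonded to C9; each of these two carbons bears one hydrogen and no other substituent. The third bridge is the unit of C5 and C6, also joined by a double bond, with C6 bonded to C3 and C5 bonded to C9. C6 carries the methyl ester group, attached through its carbonyl carbon. C5 carries a pyridine ring, attached through the ring carbon opposite the pyridine nitrogen. Each bond that breaks joins a bridgehead to the unsubstituted bridge, C9-C7 at one bridgehead and C3-C4 at the other. That bridge leaves as acetylene, `[CH:7]#[CH:4]`, and C4-C7 rises to a triple bond. C5-C6 drops to a single bond, while C9-C5 and C6-C3 each rise to a double bond. New in `COC(=O)[c:6]1[cH:3]o[cH:9][c:5]1-c1ccncc1` is the furan ring of five atoms, in which the oxygen stands between C3 and C9, and the ester and the pyridine ring occupy the neighbouring carbons C6 and C5. The geometries come from B3LYP-D3(BJ)/def2-SVP; the barriers, electronic energies in the gas phase, count from the reactant at its lowest located minimum. At M06-2X/def2-TZVP this step's barrier is 39.0 kcal/mol, at ωB97M-V/def2-TZVP 42.2 kcal/mol: a move by +3.2 kcal/mol. Its class, 153 steps computed alike, has a median of +3.8 kcal/mol for that change, with eight of ten from +3.4 kcal/mol to +4.3 kcal/mol: this step lies under the lower end of that span. Add the class's median to a barrier at M06-2X/def2-TZVP: in eight of ten or more of these steps the sum lay within 0.5 kcal/mol of the barrier at ωB97M-V/def2-TZVP; on a next step of the class allow for as much. For this step the sum did not come within the allowance: 42.8 kcal/mol, 0.6 kcal/mol from its barrier at ωB97M-V/def2-TZVP.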